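What sits on and next to the reacting atoms can be read off the drawing: `C/C(OC(C)(C)C)=[C:5]1/[CH2:1][C:4](=O)[O:8]1>>CC(OC(C)(C)C)=[C:5]=[O:8].O=[C:4]=[CH2:1]`. As drawn, from left to right, this step is a [2+2] cycloreversion of a 4-alkylidene beta-lactone to two ketenes.

What does the reactant look like? It has a four-membered ring of three carbons and one oxygen.

Which group sits on each ring atom? C1 is a methylene carbon, bearing two hydrogens. C4 is the carbonyl carbon, joined to C1 and O8 and bearing an exocyclic oxygen by a double bond. O8 is the ring oxygen, with single bonds to C4 and C5. C5 bears no hydrogen; it is joined to C1 and O8 and carries a double bond out of the ring.

What stands at the outer end of that double bond? An unlabelled alkene carbon, next to C5, bears a methyl group and a tert-butoxy group, attached through the oxygen of the latter. Neither group is a reacting part of the molecule, and both are still on this carbon in the product.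

Which bonds are lost? Two ring bonds break, C1-C5 and C4-O8. They share no atom, and the two bonds that remain of the ring also share none.

What is new in the products? C1-C4 rises to a double bond, so C4 now bears two double bonds, one to the methylene end C1 and one to its carbonyl oxygen: this is the unsubstituted ketene. O8-C5 rises to a double bond, so C5 now bears two double bonds, one to O8 and one to the alkene carbon: this is the ketene with the methyl and tert-butoxy groups on its end carbon.

Both barriers count from the reactant at its lowest located minimum, at B3LYP-D3(BJ)/def2-SVP in the gas phase, with geometries and harmonic frequencies of that level; in this class one molecule passes through the saddle point. Added here is the change in zero-point energy, the energy that a molecule's vibrations keep even at absolute zero. 48.3 kcal/mol in electronic energy, 45.6 kcal/mol with zero-point energy: a correction of -2.7 kcal/mol. Four in five of 55 counted reactions of the class show a correction from -3.1 kcal/mol to -2.6 kcal/mol, median -2.8 kcal/mol. Taking 2.8 kcal/mol off the electronic barrier of each of these reactions gave the one with zero-point energy to within 0.3 kcal/mol in at least four cases in five: the margin to keep. For this reaction the median correction gives 45.5 kcal/mol, the computed barrier 45.6 kcal/mol: a gap of 0.1 kcal/mol, inside the margin.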